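`c1ccc([C:5]([CH:2]=[CH2:9])=[CH2:7])cc1.N#C[C:3]#[CH:6]>>N#C[C:3]1=[CH:6][CH2:7][C:5](c2ccccc2)=[CH:2][CH2:9]1`

`C[C:5]([CH:2]=[CH2:9])=[CH2:7].N#C[C:3]#[CH:6]>>C[C:5]1=[CH:2][CH2:9][C:3](C#N)=[CH:6][CH2:7]1`

As drawn, from left to right, either reaction is a Diels-Alder reaction with an alkyne as the dienophile.

Same in the phenyl member and the methyl member: the alkyne partner and the four-carbon diene chain. The alkyne has the triple bond C3-C6, with the cyano group on C3 and a hydrogen on C6. In the diene, the double bonds C9-C2 and C5-C7 are joined through the single bond C2-C5; C9 and C7 are the methylene ends, and C2 carries a hydrogen. Two bonds form, C9-C3 and C7-C6, and none breaks. C9-C2 drops to a single bond, C5-C7 drops to a single bond, C2-C5 rises to a double bond, and C3-C6 goes from triple to double.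

The one group that changes sits on C5: a phenyl ring in the phenyl member, a methyl group in the methyl member. C5 is an inner carbon of the diene and gains no new bond itself. It stands right next to C7, which takes the new bond C7-C6. Each product is a six-membered ring with double bonds C3-C6 and C2-C5, separated by the methylene carbons C7 and C9. The cyano group stays on C3, and the phenyl or methyl group stays on C5.

The level and the medium stay the same throughout: B3LYP-D3(BJ)/def2-SVP, in the gas phase; both members' barriers are counted from the separated molecules; one set of geometries, from B3LYP-D3(BJ)/def2-SVP, serves both kinds of energy, and the harmonic frequencies come from there too; at 1.0 kcal/mol or less a gap counts as too close to call; for the free energies every molecule counts as an ideal gas at 1 atm and 298.15 K; the free energy, unlike the electronic energy, counts that two separate molecules give up free motion to reach one saddle point.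

In electronic energy the calculation gives 10.9 kcal/mol for the phenyl member and 13.3 kcal/mol for the methyl member; the phenyl member's is the lower by 2.4 kcal/mol.

The barriers in free energy are 22.8 kcal/mol for the phenyl member and 24.6 kcal/mol for the methyl member: the two lie 1.8 kcal/mol apart, and the phenyl member has the lower barrier.

The change from electronic energy to free energy moves the phenyl member's barrier by +11.9 kcal/mol and the methyl member's by +11.3 kcal/mol; the methyl member's barrier less the phenyl member's makes a gap of +2.4 kcal/mol before the change and of +1.8 kcal/mol after, a move of 0.6 kcal/mol.

Taking the counted pairs of the class together, 215 pairs of 239 reactions, the sizes of the moves have these medians: 12.5 kcal/mol for a barrier, 0.4 kcal/mol for a gap; for eight of ten gaps the move is 0.7 kcal/mol or less; taken over the 138 pairs whose gap is called in electronic energy: the same order in free energy in 126, the other order in none, too close to call in 12; the class's count takes in this pair too.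

When a further pair of the class is taken up, carry the gap over from electronic energy to free energy unchanged and allow 0.7 kcal/mol, which covers eight cases of ten; against a gap's 0.4 kcal/mol, a barrier's own median move is 12.5 kcal/mol: twice as much or more; none of these numbers says how accurate the harmonic treatment is.

The gap of this pair moves by 0.6 kcal/mol, which lies within the 0.7 kcal/mol that covers eight cases of ten; the pair's order holds: the phenyl member has the lower barrier in electronic energy and in free energy.

How often such an estimate holds was counted on some computed cases of the class; for further cases it may hold less often.

Outside that comparison, on the same geometries, the more reliable ωB97M-V/def2-TZVP gives electronic barriers of 18.5 kcal/mol for the phenyl member and 19.9 kcal/mol for the methyl member. In free energy, by the same corrections as above, they become 30.4 kcal/mol for the phenyl member and 31.2 kcal/mol for the methyl member, so there the two barriers are too close to rank.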